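What changes in this step, bond by bond, and what does its barrier come to in two kinds of calculation?

Begin with the groups on the reacting atoms, as drawn in `COC(=O)O[C:4](=[CH2:1])[CH-:9][N+:7]#[C:2]C>>COC(=O)O[C:4]1=[CH:9][N:7]=[C:2](C)[CH2:1]1`. The step drawn here, read from left to right, is a 1,5-electrocyclisation of a C-vinyl nitrile ylide.

C4 carries an oxygen, and that oxygen carries a methoxycarbonyl group, so the substituent on C4 is a methyl carbonate group. C4 also has a double bond to C1, a terminal methylene carbon with two hydrogens and no other substituent. The third neighbour of C4 is C9, a carbon with one hydrogen and a formal negative charge. C9 is joined to N7, which has a formal positive charge. N7 is tied by a triple bond to C2, and the other neighbour of C2 is a methyl group. The reactant is therefore an open chain of five reacting atoms, running C1, C4, C9, N7, C2, with C1 and C2 as its two ends.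

Now the changes. C2-C1 forms, joining the two ends of that chain. C4-C1 drops to a single bond, and C9-C4 rises to a double bond. C2-N7, a triple bond in the reactant, is a double bond in the product.

What is new in the product is a five-membered ring of four carbons and one nitrogen. In it N7 and C9 are drawn neutral, C1 stands as a methylene between C2 and C4, C2 bears the methyl group, and C4 bears the carbonate group.

Geometries from B3LYP-D3(BJ)/def2-SVP; on them electronic energies in the gas phase, barriers from the reactant at its lowest located minimum. This step's barrier is 14.3 kcal/mol at B3LYP-D3(BJ)/def2-SVP and 11.9 kcal/mol at ωB97M-V/def2-TZVP: it moves by -2.4 kcal/mol. In its class, 66 steps computed alike, the same change comes to -2.7 kcal/mol in the median and to between -3.4 kcal/mol and -2.2 kcal/mol in eight of ten: this step lies inside that span. For a next step of this class computed alike: add the class's median to the barrier at B3LYP-D3(BJ)/def2-SVP and allow for 0.7 kcal/mol: in eight of ten or more of these steps the sum lay that near the barrier at ωB97M-V/def2-TZVP. On this step itself 14.3 kcal/mol with the median added gives 11.6 kcal/mol, 0.3 kcal/mol from the 11.9 kcal/mol at ωB97M-V/def2-TZVP: within that allowance; without the median added the miss is 2.4 kcal/mol; this step is itself among the 66 steps counted.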